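The ether `COc1ccccc1[C:7]([O:6][CH2:1][CH:9]=[CH2:3])=[CH2:4]` carries three things on C7: the methylene end C4, joined by a double bond; the oxygen O6; and a phenyl ring with a methoxy group on the ring carbon next to the point of attachment. O6 is tied to the methylene C1, and C1 to C9, which holds the terminal methylene C3 by a double bond.

The step as drawn is `COc1ccccc1[C:7]([O:6][CH2:1][CH:9]=[CH2:3])=[CH2:4]>>COc1ccccc1[C:7](=[O:6])[CH2:4][CH2:3][CH:9]=[CH2:1]`. As drawn, from left to right, this step is a Claisen-type [3,3]-sigmatropic rearrangement of an allyl vinyl or allyl aryl ether, sulfide or amine. C4-C3 forms and O6-C1 breaks. C7-O6 rises to a double bond, and C4-C7 drops to a single bond. C1-C9 rises to a double bond, and C9-C3 drops to a single bond. At the transition state the reacting atoms form a ring of six, in a chair.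

How high should the barrier be? The forecaster reasoned that the aryl ring on C7 would spread the charge building on that fragment and lower the barrier a little, but its premise was mistaken: the ring sits on the middle carbon of the O6-C7-C4 unit, so charge on O6 and C4 cannot spread into it by conjugation. On that premise, the forecaster thought the methoxy group would add further help. It argued that a twist of the ring would partly cancel that help.

Which way should the energy of the step go? The forecaster reasoned that a carbon-oxygen double bond would replace a carbon-carbon double bond and a carbon-oxygen single bond, so the step should run downhill. It expected the conjugation of the ketone with the ring to add to that gain. It thought the lost conjugation of the enol ether would take a little back.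

What, then, is the barrier? Unless something else is named, barriers are counted from the reactant at its lowest located minimum and given in electronic energy, in the gas phase, at ωB97M-V/def2-TZVP//B3LYP-D3(BJ)/def2-SVP. The calculation finds a barrier that comes to 28.4 kcal/mol in electronic energy above the reactant at its lowest located minimum at ωB97M-V/def2-TZVP//B3LYP-D3(BJ)/def2-SVP in the gas phase. The blind forecast of 27.0 kcal/mol for the barrier in electronic energy above the reactant at its lowest located minimum at ωB97M-V/def2-TZVP//B3LYP-D3(BJ)/def2-SVP in the gas phase was 1.4 kcal/mol too low, which counts as a hit.

Which kind of energy is meant? With zero-point energy included, the saddle point stands at a barrier that comes to 27.6 kcal/mol in electronic energy with zero-point energy above the reactant at its lowest located minimum at ωB97M-V/def2-TZVP//B3LYP-D3(BJ)/def2-SVP in the gas phase. The enthalpy of activation is the difference in enthalpy between the saddle point and the reactant. For that kind of energy the calculation has a barrier that comes to 27.1 kcal/mol in enthalpy above the reactant at its lowest located minimum at ωB97M-V/def2-TZVP//B3LYP-D3(BJ)/def2-SVP in the gas phase. Free energy comes next, as a barrier that comes to 28.7 kcal/mol in free energy (harmonic, 1 atm) above the reactant at its lowest located minimum at ωB97M-V/def2-TZVP//B3LYP-D3(BJ)/def2-SVP in the gas phase. Treating the low modes after Grimme and taking the other standard state yields a barrier that comes to 28.5 kcal/mol in free energy (low modes after Grimme, 1 M) above the reactant at its lowest located minimum at ωB97M-V/def2-TZVP//B3LYP-D3(BJ)/def2-SVP in the gas phase.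

How far does the number depend on the level of theory? On fixed geometries, one set of structures, the saddle point and the minima on both sides as optimised at B3LYP-D3(BJ)/def2-SVP, gives a barrier in electronic energy above the reactant at its lowest located minimum in the gas phase of 23.6 kcal/mol at B3LYP-D3(BJ)/def2-SVP, 21.1 kcal/mol at B3LYP-D3(BJ)/6-31G(d), 27.9 kcal/mol at M06-2X/6-31G(d), 29.0 kcal/mol at ωB97X-D/def2-TZVP and 28.4 kcal/mol at ωB97M-V/def2-TZVP.

What does a continuum medium do? For toluene, at B3LYP-D3(BJ)/def2-SVP, in electronic energy, a conductor-like polarizable continuum model of toluene in place of the gas phase moves the barrier, counted from the reactant at its lowest located minimum, by 0.2 kcal/mol: the two values count as about the same. Acetonitrile comes next: at B3LYP-D3(BJ)/def2-SVP, in electronic energy, the SMD (solvation model based on density) continuum model of acetonitrile in place of the gas phase moves the barrier, counted from the reactant at its lowest located minimum, by 0.3 kcal/mol: the two values count as about the same.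

Where does the step lead? It has a reaction energy that comes to -23.6 kcal/mol in electronic energy between the minima at the two ends of the path at ωB97M-V/def2-TZVP//B3LYP-D3(BJ)/def2-SVP in the gas phase. The blind forecast of -21.0 kcal/mol for the reaction energy in electronic energy between the reactant and the product, each at its lowest located minimum at ωB97M-V/def2-TZVP//B3LYP-D3(BJ)/def2-SVP in the gas phase was 0.7 kcal/mol too high, which counts as a hit.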